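The bonds to track in `C[C@@:9]1(c2ccncc2)[CH2:7][C:1](=O)[O:4]1>>C[C:9](c1ccncc1)=[O:4].O=[C:1]=[CH2:7]` are C7-C9, O4-C1, C7-C1 and C9-O4. C7-C9 and O4-C1 break. C7-C1 rises to a double bond, and C9-O4 rises to a double bond. The step drawn here, read from left to right, is a [2+2] cycloreversion of a beta-lactone to a ketene and a carbonyl compound.

Notes to self, atom by atom. The reactant `C[C@@:9]1(c2ccncc2)[CH2:7][C:1](=O)[O:4]1` holds a four-membered ring, and going round it the atoms run C1, C7, C9, O4, with O4 joined back to C1. All four bonds of that ring are on my list: two break, and the other two rise to double bonds. C1 is the carbonyl carbon of the lactone. It carries an oxygen that has no label, outside the ring, and that oxygen stays on C1 through to the product. C7 is a methylene group between C1 and C9, with only its two hydrogens besides. O4 is the ring oxygen, singly bonded to C1 and to C9. C9 is the busy corner. It has no hydrogen: its four bonds go to C7, O4, a methyl group and a pyridine ring, attached through the ring carbon para to the nitrogen. C9 is also the one stereocentre drawn in the reactant.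

Now the products. Cutting C7-C9 and O4-C1 splits the ring across into two pairs of neighbours: C9 with O4, and C7 with C1. The first pair leaves as the ketone `C[C:9](=[O:4])c1ccncc1`, in which O4 is the carbonyl oxygen on C9. The second pair leaves as the ketene `[CH2:7]=[C:1]=O`, with C7 as its methylene end and C1 as its central carbon, still holding the oxygen it started with. One molecule goes in and two come out. Every hydrogen stays on the carbon that carried it in the reactant. The methyl group and the pyridine ring ride along on C9 into the ketone.

Energies are electronic, at B3LYP-D3(BJ)/def2-SVP in the gas phase, counted from the minimum at the reactant end of the path; how far a bond has come means the share made of its change in Wiberg bond order between the path's two ends. The barrier comes to 48.6 kcal/mol, the reaction energy to +21.6 kcal/mol. At the saddle point C7-C9 measures 2.41 Å (bond order 0.29) and O4-C1 measures 1.64 Å (bond order 0.58). At the saddle point the two breaking bonds have come 57% of their way on the mean; its class, 143 steps computed alike, has a median of 62%, with eight of ten from 55% to 68%: this step lies inside that span. Up to a reaction energy of +25.4 kcal/mol, their median, these steps make up the less uphill half, with saddle points at a median of 57%; the other half at 65%: in this class the bonds have come less far at the saddle points of the less uphill steps; this step is of the less uphill half. Beside two other classes computed alike, from the most downhill on, each with its median reaction energy and the median of how far the bonds have come at its saddle points: a 1,3-dipolar cycloaddition of a nitrile imine to an alkene, 273 steps: -56.0 kcal/mol, 23%; a transfer of two hydrogens from formic acid to an imine, drawn as one step, 37 steps: -17.3 kcal/mol, 50%; this step's class, 143 steps: +25.4 kcal/mol, 62%. In this step's class the bonds have come within 7 points of the class's median in eight of ten or more of the steps: so much to allow for on a next step of the class; less far the less uphill that next step is.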